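Methyl and carboxylic acid groups on one alkene carbon, an amino group and a hydrogen on the other, all in one molecule: `C/[C:1]([C:2](O)=[O:8])=[CH:6]\N>>C[C:1]1=[C:2](O)[O:8][C@H:6]1N`.

In this step a carbon-oxygen bond forms, a carbon-carbon single bond becomes a double bond, a carbon-carbon double bond becomes a single bond and a carbon-oxygen double bond becomes a single bond; the steps of its class, steps that start from one molecule, taken from a public data set and computed anew, all share this pattern of bonds between the same elements. The sorting looks at the changing bonds and at which of them share an atom, at nothing beyond in the molecule; the members hold up to 9 non-hydrogen atoms.

Labels, for later me: C1 is the alkene carbon with the methyl group, and it also holds C2, the acid carbon. C6 is the alkene carbon at the other end of the double bond, with the amino group and its one hydrogen. C2 carries a hydroxyl group and the carbonyl oxygen O8. The reactant is an open-chain unsaturated acid, with no ring anywhere in it. C6-O8 forms, tying the carbonyl oxygen to the carbon that bears the amino group. C1-C6 drops to a single bond, C2-O8 drops to a single bond, and C2-C1 rises to a double bond. What comes out is a four-membered ring of C1, C2, O8 and C6. In it C1 bears the methyl group, C2 the hydroxyl group, and O8 has two carbon neighbours. C6 now has four different neighbours, O8, C1, the amino group and hydrogen, and the product is drawn as one stereoisomer.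

The geometries come from B3LYP-D3(BJ)/def2-SVP; the barriers, electronic energies in the gas phase, count from the minimum at the reactant end of the path. 46.2 kcal/mol at B3LYP/def2-SVP, 46.9 kcal/mol at B3LYP-D3(BJ)/def2-SVP: this step's barrier moves by +0.7 kcal/mol between the two. The 123 steps of its class computed alike show +0.3 kcal/mol in the median for that change, eight of ten between -0.2 kcal/mol and +0.7 kcal/mol: this step lies at the upper edge of that span. In the median the class hardly moves, by +0.3 kcal/mol: what matters is the allowance; the barrier at B3LYP-D3(BJ)/def2-SVP of a next step computed alike is estimated by its barrier at B3LYP/def2-SVP with the class's median added, give or take 0.5 kcal/mol: of the steps counted, eight of ten or more bear that out. Left as it stands, this step's 46.2 kcal/mol at B3LYP/def2-SVP lies 0.7 kcal/mol from its barrier at B3LYP-D3(BJ)/def2-SVP; adding the median gives 46.5 kcal/mol and leaves 0.4 kcal/mol: within the allowance. This step is itself among the 123 steps counted.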